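How high is the barrier for `CC(C)[S@@:7](=[O:5])[S:2][CH2:6]C1OCCO1>>CC(C)[S:7][OH:5].C1COC([CH:6]=[S:2])O1`, and what does its transition state look like?

On seeing these structures, the forecaster thought that O5 on S7 would reach back across the sulfur-sulfur linkage and pull H6 off C6, and that S2-S7 would lengthen until it broke. Now look at what the drawing holds. In the reactant, S7 carries the isopropyl group and O5, and it is joined to S2. S2 is joined to C6, and C6 carries H6 and a ring carbon that bears two oxygen atoms. On the product side, the former H6 sits on O5 in the molecule that keeps S7 and the isopropyl group, while C6 and S2 stand apart as the other molecule. Three bonds are at stake: H6-O5 forms, while H6-C6 and S2-S7 break. C6-S2 rises to a double bond, and S7-O5 drops to a single bond.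

As drawn, from left to right, this step is a syn elimination of a thiosulfinate over five centres, giving a thiocarbonyl compound and a sulfenic acid.

Let us follow the forecaster's reasoning from there, one step at a time. The forecaster pictured H6, O5, S7, S2 and C6 in a ring of five atoms. The forecaster judged S2-S7 a long and weak bond, and it reasoned that the soft and polarizable S2 would make that side of the ring easy. It expected S2-S7 to stand stretched past its equilibrium length at the saddle point. The forecaster reasoned, mistakenly, that the two ring oxygens could lend electron density to C6 as the sulfur departed; in fact a saturated carbon separates them from C6, and they withdraw density inductively. Two things should oppose that supposed help: the new carbon-sulfur pi bond would be poor, and it would take effort to bring a small oxygen over a long sulfur-sulfur bridge. From these opposing effects the forecaster inferred a figure for the barrier. It also expected H6 to stand between C6 and O5 at the saddle point, and it pictured an overall central transition state, with both bond changes under way and neither complete.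

Now for the height of the climb. For the energies that come next, note that energies are given in electronic energy at ωB97M-V/def2-TZVP//B3LYP-D3(BJ)/def2-SVP in the gas phase and a barrier is counted from the reactant at its lowest located minimum, unless something else is named. The calculation gives a barrier that comes to 28.5 kcal/mol in electronic energy above the reactant at its lowest located minimum at ωB97M-V/def2-TZVP//B3LYP-D3(BJ)/def2-SVP in the gas phase. The blind forecast of 27.0 kcal/mol for the barrier in electronic energy above the reactant at its lowest located minimum at ωB97M-V/def2-TZVP//B3LYP-D3(BJ)/def2-SVP in the gas phase turned out 1.5 kcal/mol too low, which counts as a hit. The step as a whole carries a reaction energy that comes to 26.6 kcal/mol in electronic energy between the separate, relaxed molecules of the two sides at ωB97M-V/def2-TZVP//B3LYP-D3(BJ)/def2-SVP in the gas phase.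

What moves at the saddle point? The optimised structure has a single imaginary frequency of 1170i cm-1. Of the stretching of the three forming and breaking bonds in the imaginary mode, H6-O5 makes up 46%, and of the stretching of the three forming and breaking bonds in the imaginary mode, H6-C6 makes up 54%. Of the stretching of the three forming and breaking bonds in the imaginary mode, S2-S7 makes up 0%.

Take the hydrogen in transit, starting on the carbon side. The reactant has an H6-C6 distance of 1.11 Å at the reactant end of the path, and the saddle point has an H6-C6 distance of 1.43 Å at the transition state. On the oxygen side, the path ends at an H6-O5 distance of 0.98 Å at the product end of the path and passes through an H6-O5 distance of 1.19 Å at the transition state. The forecast of 1.30 Å for H6-O5 turned out 0.11 Å too long.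

Then comes the sulfur-sulfur link, which runs from an S2-S7 distance of 2.25 Å at the reactant end of the path to an S2-S7 distance of 2.56 Å at the transition state. The forecast of 2.60 Å for S2-S7 turned out 0.04 Å too long, which counts as a hit.

That leaves the look of the transition state, and here you need one convention: the bond orders are of Wiberg's kind, in the IAO basis and the charges are IAO charges, at B3LYP-D3(BJ)/def2-SVP. Start with the oxygen, where the path begins at a charge of -0.79 e on O5 at the reactant end of the path and reaches a charge of -0.64 e on O5 at the transition state. Its neighbour in the ring begins at a charge of 0.91 e on S7 at the reactant end of the path and reaches a charge of 0.65 e on S7 at the transition state.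

Now the bonds themselves. The saddle point has H6-O5 with a bond order of 0.49, H6-C6 with a bond order of 0.39 and S2-S7 with a bond order of 0.44. The two remaining bonds of the ring appear as C6-S2 with a bond order of 1.37 and S7-O5 with a bond order of 1.09. Measured against the two ends of the path, H6-O5 stands at 61% of its change in bond order; H6-C6 stands at 57% of its change in bond order; S2-S7 stands at 46% of its change in bond order. The three forming and breaking bonds have made 55% of their change in bond order on average. The blind forecast that the transition state would be central holds: the saddle point is central.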